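The cyclopropyl member: `CC(C)/[CH:5]=[S+:1]/[O-:3].C1CC1[CH:9]=[CH2:2]>>CC(C)[C@@H:5]1[S:1][O:3][CH2:2][C@H:9]1C1CC1`. The 3-fluorophenyl member: `CC(C)/[CH:5]=[S+:1]/[O-:3].Fc1cccc([CH:9]=[CH2:2])c1>>CC(C)[C@@H:5]1[S:1][O:3][CH2:2][C@H:9]1c1cccc(F)c1`.

Each of the two reactions drawn here, read from left to right, is a 1,3-dipolar cycloaddition of a sulfine (a thiocarbonyl oxide) to an alkene.

The single change between the two structures is the group on C9. In the cyclopropyl member this group is a three-membered carbon ring; in the 3-fluorophenyl member it is a benzene ring with fluorine meta to the ring carbon joined to C9. The sulfine is the same molecule in both reactions: C5 carries one hydrogen and an isopropyl group and is double-bonded to S1, which has a formal positive charge and is bonded to O3, which has a formal negative charge. In each alkene, the terminal methylene carbon C2 is double-bonded to C9, and C9 also carries one hydrogen. Two bonds form in both reactions: C5-C9 and O3-C2. C5-S1 drops to a single bond, and C9-C2 drops to a single bond; the drawing shows no bond breaking outright. The changed group sits directly on C9, an atom that gains a bond. Each product is an uncharged ring of five atoms, running through C5, S1, O3, C2 and C9, with sulfur and oxygen adjacent. The isopropyl group stands on C5 and the changed group on the neighbouring ring atom C9, and both carbons are drawn as stereocentres.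

No structure is optimised anew in the solvent model: the geometries are the gas-phase ones; the two barriers have the same kind of zero: the separated molecules; every barrier below is an electronic energy at B3LYP-D3(BJ)/def2-SVP; gaps of 1.0 kcal/mol or less are left uncalled.

The barriers in the gas phase are 12.2 kcal/mol for the cyclopropyl member and 7.4 kcal/mol for the 3-fluorophenyl member: the 3-fluorophenyl member has the lower barrier, by 4.8 kcal/mol.

The cyclopropyl member comes to a barrier of 13.5 kcal/mol in a conductor-like polarizable continuum model of toluene, the 3-fluorophenyl member to one of 9.0 kcal/mol; the gap is 4.5 kcal/mol, and the lower barrier is the 3-fluorophenyl member's.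

The change from the gas phase to the conductor-like model of toluene moves the cyclopropyl member's barrier by +1.3 kcal/mol and the 3-fluorophenyl member's by +1.6 kcal/mol; the gap, the 3-fluorophenyl member's barrier less the cyclopropyl member's, goes from -4.8 kcal/mol to -4.5 kcal/mol: a move of 0.3 kcal/mol.

Across 436 counted pairs of 356 reactions in this class, the sizes of the moves have these medians: 1.2 kcal/mol for a barrier, 0.3 kcal/mol for a gap; for eight of ten gaps the move is 0.6 kcal/mol or less; among the 297 pairs with a called gap in the gas phase the order is the same in the conductor-like model of toluene for 272, the other way round for none and too close to call for 25; this pair is among those counted.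

Should a further pair of this class come up, the gap in the gas phase stands for the gap in the conductor-like model of toluene, give or take 0.6 kcal/mol in eight cases of ten; a single barrier is another matter: its median move, 1.2 kcal/mol, is at least twice the gap's, 0.3 kcal/mol; these numbers are on the change of medium alone, not on how true the continuum model is.

This pair's own move of the gap, 0.3 kcal/mol, lies within the 0.6 kcal/mol that covers eight cases of ten; the pair's order holds: the 3-fluorophenyl member has the lower barrier in the gas phase and in the conductor-like model of toluene.

How often such an estimate holds was counted on some computed cases of the class; for further cases it may hold less often.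

Each member's transition state is the exo one; the endo paths are not compared here. The def2-SVP basis is too small for the bonds of oxidised sulfur. Outside that comparison, on the same geometries, the more reliable ωB97M-V/def2-TZVP gives gas-phase barriers of 23.4 kcal/mol for the cyclopropyl member and 18.7 kcal/mol for the 3-fluorophenyl member.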